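Question: for the addition of an aryl azide to an allyl ether, how high is the barrier, how long are the two new bonds at the saddle point, and where along the path does that saddle point lie?

The forecaster thought at once of a thermal dipolar cycloaddition, in which the azide would close a ring onto the carbon-carbon double bond. The structures are these: partner A is `[N-:6]=[N+:2]=[N:1]c1ccc(Cl)cc1`, which bears N1, N2 and N6, and partner B is `[CH2:4]=[CH:5]COC`, which bears C4 and C5. As drawn, N1 carries the chlorophenyl ring, N6 is the free end of the azide, C4 is the methylene end of the alkene and C5 carries the methoxymethyl group. N1-C5 forms and N6-C4 forms, so the product `COC[C@H]1CN=NN1c1ccc(Cl)cc1` holds a new ring of five atoms.

On the barrier, the forecaster reasoned that an alkene without any activating group should add an azide only slowly. It reasoned that the cost of bringing the two molecules close would be partly paid in the complex already, but that the enthalpic part of the climb would remain. On the lengths, the forecaster argued that the filled orbital of the alkene and the empty orbital of the azide would make the leading interaction, and that the empty orbital would have its big lobe on the free nitrogen end. It expected that end to seek the methylene carbon. The forecaster expected the bond from the aryl-bearing nitrogen to the substituted carbon to be the longer of the two, since the aryl ring would stand over that carbon. The difference between the two lengths should stay small in its view, because the ether oxygen would polarise the alkene only weakly. On the position, the forecaster judged the azide to be a stabilised dipole and guessed a reaction energy between thermoneutral and mildly releasing. From this it concluded that the saddle point would be central.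

Now the calculation, geometry to begin with. In it the path runs in one stage, and the reacting atoms form a ring of five atoms at the saddle point. The optimised saddle point has N1-C5 at 2.21 Å at the transition state. The forecast of 2.30 Å for N1-C5 came out 0.09 Å too long, which counts as a hit. The other new bond appears there as N6-C4 at 2.08 Å. On this second distance, the forecast of 2.15 Å for N6-C4 came out 0.07 Å too long, which counts as a hit.

The next question is how much of each bond exists at that geometry. A word on the measure: the bond orders are of Wiberg's kind, in the IAO basis, at B3LYP-D3(BJ)/def2-SVP. By it, N1-C5 stands at 31% of its change in bond order at the transition state, and N6-C4 stands at 40% of its change in bond order. Averaged, the two forming bonds have made 35% of their change in bond order on average. As to where the saddle point lies, the blind forecast that the transition state would be central does not hold: the transition state is early.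

The energies remain. Their convention is stated once: the level is PBE0-D3(BJ)/def2-TZVP//B3LYP-D3(BJ)/def2-SVP in the gas phase and the energies are given in free energy (harmonic, 1 atm), unless something else is named; a barrier is counted from the complex of the two partners. The two ends of the path are separated by a reaction energy of -21.0 kcal/mol in free energy (harmonic, 1 atm) between the minima at the two ends of the path at PBE0-D3(BJ)/def2-TZVP//B3LYP-D3(BJ)/def2-SVP in the gas phase. At this level, the reaction releases more energy than the forecaster had guessed. The climb to the saddle point is found as a barrier in free energy (harmonic, 1 atm) above the complex of the two partners at PBE0-D3(BJ)/def2-TZVP//B3LYP-D3(BJ)/def2-SVP in the gas phase that comes to 22.3 kcal/mol. The blind forecast of 25.5 kcal/mol for the barrier in free energy (harmonic, 1 atm) above the complex of the two partners at PBE0-D3(BJ)/def2-TZVP//B3LYP-D3(BJ)/def2-SVP in the gas phase came out 3.2 kcal/mol too high.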